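Reading the bonds that change off the drawing: `C[CH:8](N[CH:3]=[O:4])[N:7]=O>>C[CH:8]1N[CH:3]1[O:4][N:7]=O`. The starting material is a formamide whose nitrogen carries a carbon bearing a methyl group and a nitroso group. The product is a three-membered ring of two carbons and one nitrogen, with a nitrite ester on one ring carbon. C8-C3 forms, N7-O4 forms, C8-N7 breaks. The reacting atoms make a ring of four atoms at the transition state.

Atom by atom, the IAO charge, at B3LYP-D3(BJ)/def2-SVP, in e at the reactant end of the path, then at the transition state, then at the product end: C8 0.06, -0.01, -0.02; N7 0.07, 0.20, 0.25; O4 -0.45, -0.45, -0.24; C3 0.31, 0.25, 0.13.

N7 is the nitrogen of the nitroso group, bonded to carbon in the starting material and to the former formyl oxygen in the product; on the way to the transition state N7 has become more positive by 0.13 e: the largest such shift among the labelled atoms.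

Again reactant end, transition state, product end of the path: the Wiberg orders (IAO basis, at B3LYP-D3(BJ)/def2-SVP) of the bonds that change: C8-C3 0.00, 0.49, 0.96; N7-O4 0.01, 0.35, 1.09; C8-N7 0.91, 0.28, 0.01; C3-O4 1.77, 1.37, 0.91.

C8-N7 is the link that holds the nitroso group to the carbon next to the methyl group, and N7-O4 is the link that makes the nitrite ester. In the computed bond orders, at the transition state C8-N7, which breaks, has gone through 70% of its change in bond order, the most among the bonds that form or break, and N7-O4, which forms, through 32%, the least.

A synchronicity of 1 would mean that the bonds that form or break (C8-C3, N7-O4 and C8-N7) have all gone through the same share of their change in bond order at the transition state; it is 0.81, and the bonds that only change their order are not counted in it.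

Added up over the changing bonds that end at one atom, the Wiberg orders at the reactant end of the path, at the transition state and at the product end come to: N7 (N7-O4 and C8-N7): 0.92, 0.63, 1.10, lowest at the transition state.

For this migration of the nitroso group from carbon to oxygen, with closure of the small ring in the same step, the calculation gives a 78.7 kcal/mol barrier in electronic energy above the minimum at the reactant end of the path at ωB97M-V/def2-TZVP//B3LYP-D3(BJ)/def2-SVP in the gas phase.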